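Read the structures as drawn: `c12ccn(C3C(NC(=O)C=3c3c[nH]c4ccccc43)=O)c2ccc[n:3]1.[CH2:2](C=C)[Br:1]>>c1cc[n+:3]([CH2:2]C=C)c2ccn(C3C(NC(=O)C=3c3c[nH]c4ccccc43)=O)c12.[Br-:1]`. N3 is a ring nitrogen with no hydrogen on it. One of its ring neighbours is a carbon shared with the fused ring, and the other is a carbon bearing a hydrogen. The substituent with the two carbonyl groups and the indole stands on the other nitrogen of the substrate. C2 carries Br1, two hydrogens and a vinyl group.

Between the two sides, N3-C2 forms and C2-Br1 breaks. In the product N3 bears a formal positive charge, and the bromide stands apart as an anion. In kind, the step is an SN2 attack on an alkyl halide by the ring nitrogen of a pyridine-type ring.

How high is the barrier of this step? And how many numbers can that one saddle point carry?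

For the bare figure, energies are gas-phase electronic energy, counted from the separated molecules, unless noted. The neural network potential OrbMol v2 yielded energies and geometries. This step carries a 24.5 kcal/mol barrier above the separated molecules, in electronic energy. A single starting conformer stands behind the barrier.

What happens to this figure when the kind of energy changes? The treatment of low modes after Grimme gives each vibration an entropy between that of a harmonic oscillator and that of a free rotor, the softer the vibration, the closer to the rotor, while zero-point energy and enthalpy stay harmonic. On the scale of free energy (298 K and 1 atm, low modes after Grimme), the barrier counted from the separated molecules lies 14.0 kcal/mol above its value in electronic energy. The step then carries a 38.5 kcal/mol barrier above the separated molecules, in free energy.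

From where is the barrier counted? Two partners offer two zeros: the molecules apart, and the two molecules held together as a pair. Taken from the pair, this step carries a 28.9 kcal/mol barrier above the complex of both partners, in electronic energy. Set beside the first figure, counting from the complex of the two partners instead of the separated molecules puts 4.4 kcal/mol on the electronic barrier. The same saddle point, taken from the pair once more, carries a 30.3 kcal/mol barrier above the complex of the two partners, in free energy. The potential stands in for ωB97M-V in def2-TZVPD.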